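Study notes, acetyl diazo partner plus a substituted cyclopentene.

Start with the diazo partner, `CC(=O)[CH:2]=[N+:1]=[N-:9]`. C2 carries an acetyl group and one hydrogen, and it is doubly bonded to N1. N1 holds the formal plus charge, and N9, at the end of the chain, holds the formal minus. So the chain runs C2, N1, N9, with the carbonyl group right next to C2.

Now the other partner, `COC[C:8]1=[CH:5]CCC1`. The alkene carbons are C8 and C5. C8 carries a methoxymethyl group and has no hydrogen. C5 carries one hydrogen. Both alkene carbons belong to the same ring, and three methylene groups link C5 back to C8.

The product, `COC[C@:8]12CCC[C@H:5]1[N:9]=[N:1][C@@H:2]2C(C)=O`, shows which ends meet. C2 is bonded to C8, and N9 is bonded to C5. So the carbon with the acetyl group joins the carbon with the methoxymethyl group, and the terminal nitrogen joins the carbon with the hydrogen.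

The step drawn here, read from left to right, is a 1,3-dipolar cycloaddition of a diazo compound to an alkene.

Two bonds form, C2-C8 and N9-C5. C2-N1 drops to a single bond, and C8-C5 drops to a single bond. The two nitrogens stay joined and are drawn with a double bond in the product. C2 keeps its acetyl group and its hydrogen, and C8 ends with four carbon neighbours. The product has a new ring holding both nitrogens, fused to the old carbocycle at C8-C5, and it is drawn with stereocentres at C2, C5 and C8.

What stays open is how the energy and the bonds run between these two ends. Conventions for the numbers: here the level is B3LYP-D3(BJ)/def2-SVP in the gas phase, energies are told in electronic energy and a barrier is measured from the complex of the two partners, save where something else is named. Also, the bond orders are of Wiberg's kind, in the IAO basis. Along the path the bonds change in one stage.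

The atoms to watch are C2 and C8 on one side, N9 and C5 on the other. Once 2% of the stretch of the path in which the bonds change lies behind, the electronic energy at B3LYP-D3(BJ)/def2-SVP in the gas phase has come to 12.5 kcal/mol above the complex of the two partners; C2-C8 measures 2.68 Å (bond order 0.05), N9-C5 measures 2.54 Å (0.06).

Where does the transition state lie on this stretch? 42% of the stretch of the path in which the bonds change lies before the transition state.

And how far have the forming bonds come there? The two forming bonds have made 36% of their change in bond order at the transition state, on average: by that measure (under 40% early, over 60% late) it is early; where it lies on the way, in per cent of the stretch, is another measure.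

How high is the transition state? The calculation has a barrier that comes to 22.6 kcal/mol above the complex of the two partners, in electronic energy at B3LYP-D3(BJ)/def2-SVP in the gas phase. Beside it stands a barrier that comes to 25.1 kcal/mol above the complex of the two partners, in electronic energy at ωB97M-V/def2-TZVP//B3LYP-D3(BJ)/def2-SVP in the gas phase.

Back to C2, C8, N9 and C5. Once 49% of the stretch of the path in which the bonds change lies behind, the electronic energy at B3LYP-D3(BJ)/def2-SVP in the gas phase has come to 22.0 kcal/mol above the complex of the two partners; C2-C8 measures 2.21 Å (bond order 0.42), N9-C5 measures 2.08 Å (0.45). At 49% of that stretch the path is not yet at its end: the energy there lies 38.7 kcal/mol above the minimum at the product end of the path. Over the whole step the calculation gives a reaction energy that comes to -16.7 kcal/mol between the minima at the two ends of the path, in electronic energy at B3LYP-D3(BJ)/def2-SVP in the gas phase. This step's reaction energy is better taken from ωB97M-V/def2-TZVP, which on the same geometries gives -24.6 kcal/mol.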